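`FC(F)(F)[C:3]1=[C:9](c2ccccn2)[CH2:1][N:8]=[N:2][CH2:6]1`

Every member carries a trifluoromethyl group on C3 and a ring substituent on C9, and these two carbons share the double bond of a six-membered ring. Each of them holds one methylene carbon, C6 on C3 and C1 on C9. These methylene carbons hold the azo nitrogens N2 and N8, as the labelled 2-pyridyl reactant `FC(F)(F)[C:3]1=[C:9](c2ccccn2)[CH2:1][N:8]=[N:2][CH2:6]1` makes plain. The whole step for this member is `FC(F)(F)[C:3]1=[C:9](c2ccccn2)[CH2:1][N:8]=[N:2][CH2:6]1>>FC(F)(F)[C:3]([C:9](c1ccccn1)=[CH2:1])=[CH2:6].[N:8]#[N:2]`. In all four members C1-N8 and C6-N2 break, and molecular nitrogen leaves the ring. C1-C9 rises to a double bond, C3-C6 rises to a double bond, C9-C3 drops to a single bond and N2-N8 rises to a triple bond. Only the group on C9 varies, and C9 is the direct neighbour of C1, one of the two carbons that lose nitrogen. Two of the groups have a ring nitrogen beside the attachment carbon: the 2-pyridyl group and the five-membered oxazol-2-yl group of `FC(F)(F)C1=C(c2ncco2)CN=NC1`, which has a ring oxygen on the other side of that carbon. The other two are chlorophenyl rings. The chlorine stands beside the attachment carbon in `FC(F)(F)C1=C(c2ccccc2Cl)CN=NC1` and at the meta position in `FC(F)(F)C1=C(c2cccc(Cl)c2)CN=NC1`.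

The forecaster reasoned that the group on C9 would act through the new C1-C9 double bond. A group able to lie coplanar with the forming diene should lower the barrier, and a group forced out of that plane should give no help. The forecaster expected the small flat oxazol-2-yl ring to conjugate best and to give the lowest barrier. The 2-pyridyl ring should also stay planar, conjugate somewhat less well and come second. The forecaster judged that the meta chlorine would hardly touch conjugation and would leave a middling barrier. The chlorine beside the attachment carbon should twist its ring away from the forming diene, and that member should have the highest barrier.

Unless something else is named, an energy here is an electronic energy at ωB97M-V/def2-TZVP on geometries from B3LYP-D3(BJ)/def2-SVP in the gas phase, and a barrier is counted from the reactant at its lowest located minimum. The blind forecast that the barriers would rise in the order the oxazol-2-yl member, the 2-pyridyl member, the 3-chlorophenyl member and the 2-chlorophenyl member does not hold: in rising order of the barrier in electronic energy above the reactant at its lowest located minimum at ωB97M-V/def2-TZVP//B3LYP-D3(BJ)/def2-SVP in the gas phase: the 3-chlorophenyl member, 12.9 kcal/mol, and the oxazol-2-yl member, 13.2 kcal/mol, and the 2-chlorophenyl member, 13.3 kcal/mol, about the same; the 2-pyridyl member, 14.8 kcal/mol. The series spans a range of 1.9 kcal/mol between the lowest and the highest value of the barrier in electronic energy above the reactant at its lowest located minimum at ωB97M-V/def2-TZVP//B3LYP-D3(BJ)/def2-SVP in the gas phase in the series.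

What else changes from member to member? The reaction energy comes next. Extrusion of nitrogen from the ring carries a reaction energy for the 2-pyridyl member of -35.0 kcal/mol in electronic energy between the separate, relaxed molecules of the two sides at ωB97M-V/def2-TZVP//B3LYP-D3(BJ)/def2-SVP in the gas phase. Beside it stands a reaction energy for the oxazol-2-yl member of -35.0 kcal/mol in electronic energy between the separate, relaxed molecules of the two sides at ωB97M-V/def2-TZVP//B3LYP-D3(BJ)/def2-SVP in the gas phase. Then comes a reaction energy for the 2-chlorophenyl member of -35.2 kcal/mol in electronic energy between the separate, relaxed molecules of the two sides at ωB97M-V/def2-TZVP//B3LYP-D3(BJ)/def2-SVP in the gas phase. The set is completed by a reaction energy for the 3-chlorophenyl member of -36.1 kcal/mol in electronic energy between the separate, relaxed molecules of the two sides at ωB97M-V/def2-TZVP//B3LYP-D3(BJ)/def2-SVP in the gas phase.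

The remaining quantities concern the two breaking bonds at the transition state. By bond order is meant the Wiberg bond order in the IAO basis, at B3LYP-D3(BJ)/def2-SVP. How long is each bond at that point? For the bond to C1, in rising order of the length of C1-N8 at the transition state: the oxazol-2-yl member, 1.76 Å; the 2-pyridyl member, 1.82 Å, and the 2-chlorophenyl member, 1.83 Å, and the 3-chlorophenyl member, 1.84 Å, about the same. For the bond to C6, in rising order of the length of C6-N2 at the transition state: the 3-chlorophenyl member, 1.84 Å, and the 2-chlorophenyl member, 1.85 Å, and the 2-pyridyl member, 1.86 Å, about the same; the oxazol-2-yl member, 1.93 Å. How far has each bond come in bond order? In rising order of the share of its change in bond order that C6-N2 has made at the transition state: the 3-chlorophenyl member, 40%, and the 2-chlorophenyl member, 41%, and the 2-pyridyl member, 41%, about the same; the oxazol-2-yl member, 47%. C1-N8 stands at 35% of its change in bond order at the transition state of the oxazol-2-yl member, and C1-N8 stands at 39% of its change in bond order at the transition state of the 2-pyridyl member. C1-N8 stands at 40% of its change in bond order at the transition state of the 2-chlorophenyl member, and C1-N8 stands at 40% of its change in bond order at the transition state of the 3-chlorophenyl member. Within a single member the two bonds can be set against each other. C6-N2 and C1-N8 are about equally far along at the transition state of the 2-pyridyl member. C6-N2 and C1-N8 are about equally far along at the transition state of the 2-chlorophenyl member, and at the transition state of the 3-chlorophenyl member, C6-N2 and C1-N8 are about equally far along. On the path from reactant to products, the transition state is central in all four members.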